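In `C1C(C)CC[N:8](CC2=C[C@@H](OC)O[C@@H](C2=O)C2CCCCC2)C1.C[CH2:7][Br:5]>>CO[C@@H]1C=C(C[N@+:8]2([CH2:7]C)CC[C@H](C)CC2)C(=O)[C@@H](C2CCCCC2)O1.[Br-:5]`, two bonds are at stake: N8-C7 forms and C7-Br5 breaks. In kind, the step is a substitution of halide by a tertiary amine.

The drawn structures define the surroundings of both reacting centres. N8 carries three carbons, two of them ring members and the third a methylene. The amine ring has six members and a methyl substituent. The methylene joins it to a second ring of six members, which holds one oxygen, a ketone carbonyl and a carbon-carbon double bond. The methylene stands on a carbon of that double bond, next to the ketone carbonyl. The cyclohexyl group stands on the ring carbon between the ketone carbonyl and the ring oxygen, and the methoxy group on the carbon between the ring oxygen and the double bond. C7 is the methylene of the bromoethane, and it carries Br5, a methyl group and two hydrogens. In the product, N8 carries four carbons and a formal positive charge, and Br5 is bromide.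

The structures leave several matters open. How close do N8 and C7 stand at the saddle point, and how stretched is C7-Br5 there? How near to a straight line do N8, C7 and Br5 lie?

The reference lengths are a C7-Br5 distance of 1.96 Å in the path's first minimum and an N8-C7 distance of 1.52 Å at the path's end. The computed geometry has 2.01 Å for N8-C7 and 2.53 Å for C7-Br5 in the transition state, with N8-C7-Br5 at 160° at the saddle.

For the bonding itself, GFN2-xTB yielded charges and Wiberg bond orders. The two bonds at issue come out with an N8-C7 bond order of 0.36 at the saddle and a C7-Br5 bond order of 0.52.

Which partner gives up charge in this picture? In the calculation, the substrate has given up charge at the saddle point, and the bromoethane has taken up charge at the saddle point.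

How high, then, is the saddle point? For the energy, barriers count from the complex of both partners, as gas-phase electronic energy, unless noted. The source of both geometries and energies is the neural network potential OrbMol v2. The calculation gives the step a barrier of 27.3 kcal/mol. The path was traced from one initial conformer. The potential aims to copy ωB97M-V with def2-TZVPD.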